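Bonds to make and break, read off `N#C[c:8]1[cH:4][cH:1]o[cH:3]1.N#C[C:6]#[CH:7]>>N#C[C:8]1=[CH:4][C@@H:1]2O[C@H:3]1[C:6](C#N)=[CH:7]2`: C1-C7 and C3-C6 form, and C4-C8, C1-C4, C8-C3 and C7-C6 change order. As drawn, from left to right, this step is a Diels-Alder reaction with an alkyne as the dienophile.

Nothing breaks outright here. The diene is the furan `N#C[c:8]1[cH:4][cH:1]o[cH:3]1`, a five-membered ring of four carbons and one oxygen. C1 and C3 are the two ring carbons bonded to the oxygen, and each carries one hydrogen. C4 is bonded to C1 and carries one hydrogen. C8 is bonded to C4 and C3 and carries the cyano group. Written with localised double bonds, the ring has them at C1-C4 and C8-C3, with C4-C8 single between them. The substituent therefore stands on an inner carbon of the diene, next to the C3 end, and the C1 end carries only its hydrogen.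

The other partner is `N#C[C:6]#[CH:7]`. C6 and C7 are joined by the triple bond, C7 carries one hydrogen, and C6 carries a second cyano group. At the transition state, the reacting atoms C1, C4, C8, C3, C6 and C7 form a ring of six atoms.

C1 bonds to C7, the alkyne carbon with the hydrogen, and C3 bonds to C6, the alkyne carbon with the cyano group. C4-C8 rises to a double bond, C1-C4 drops to a single bond, C8-C3 drops to a single bond, and C7-C6 drops to a double bond.

What is new in the product `N#C[C:8]1=[CH:4][C@@H:1]2O[C@H:3]1[C:6](C#N)=[CH:7]2` is a six-membered carbon ring, with the furan oxygen now a one-atom bridge between C1 and C3. Each of these two bridgehead carbons bears a hydrogen, the oxygen and two ring carbons. The two cyano-bearing carbons, C8 and C6, are both bonded to C3.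

B3LYP-D3(BJ)/def2-SVP, gas phase, for energies, geometries and harmonic frequencies alike; in this class two molecules meet at the saddle point, and both barriers count from the separated molecules. Zero-point energy is what a molecule's vibrations keep at absolute zero; a barrier takes in its change from starting point to saddle point. A correction of +0.7 kcal/mol leads from 20.1 kcal/mol in electronic energy to 20.8 kcal/mol with zero-point energy. Four in five of 78 counted reactions of the class show a correction from +0.6 kcal/mol to +1.2 kcal/mol, median +1.0 kcal/mol. Adding 1.0 kcal/mol to the electronic barrier of each of these reactions gave the one with zero-point energy to within 0.4 kcal/mol in at least four cases in five: the margin to keep. This reaction's own sum, 21.1 kcal/mol, misses the computed 20.8 kcal/mol by 0.3 kcal/mol: inside the margin.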